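Bonds to make and break in `CO[C:2]1=[CH:9][CH:3]=[CH:5]C1.FC(F)(F)[CH:6]=[O:1]>>CO[C@:2]12C[C@H:5]([CH:3]=[CH:9]1)[O:1][C@@H:6]2C(F)(F)F`: C2-C6 and C5-O1 form, and the double bonds C2-C9, C3-C5 and C6-O1 each drop to a single bond. The step drawn here, read from left to right, is a hetero-Diels-Alder reaction of a diene with a heterodienophile. The diene is `CO[C:2]1=[CH:9][CH:3]=[CH:5]C1`, a five-membered carbon ring: the double bonds C2-C9 and C3-C5 lie on either side of C9-C3, and a methylene carbon links the diene's two ends, C2 and C5. C2 bears a methoxy group and C5 a hydrogen. The heterodienophile is trifluoroacetaldehyde, `[O:1]=[CH:6]C(F)(F)F`: C6 bears a hydrogen and a trifluoromethyl group and is double-bonded to O1. C9-C3 rises to a double bond in the product, `CO[C@@:2]12[CH:9]=[CH:3][C@@H:5](C1)[O:1][C@@H:6]2C(F)(F)F`, a bridged bicycle in which the methylene carbon spans C2 and C5. C2 is now a quaternary carbon bearing the methoxy group, C6, C9 and the methylene carbon. O1 is a ring ether oxygen between C5 and C6. At the saddle point the reacting atoms form a ring of six, endo with respect to the trifluoromethyl group. B3LYP-D3(BJ)/def2-SVP for energies, geometries and harmonic frequencies alike, ideal gases at 298.15 K and 1 atm each; in this class two molecules meet at the saddle point, and barriers count from the separated molecules. To the electronic barrier are added the changes in zero-point energy and thermal enthalpy and the entropy term, which is minus the temperature times the change in entropy. This step's barrier: 8.4 kcal/mol in electronic energy, 24.4 kcal/mol in free energy; the correction is +16.0 kcal/mol. Two molecules become one unit at the saddle point, so free motion turns into vibration: the entropy term alone comes to +14.9 kcal/mol. 630 steps of the class are counted: their median correction is +15.1 kcal/mol, and four of five run from +14.2 kcal/mol to +15.9 kcal/mol; this step's correction lies over that range. To estimate a further step of this class, add 15.1 kcal/mol to its electronic barrier and expect to be within 0.9 kcal/mol, as for at least four in five counted steps. On this step the rule predicts 23.5 kcal/mol, the calculation finds 24.4 kcal/mol, 0.9 kcal/mol away, inside the margin; the margin is the greater distance from the median to an end of the range, so a step past the end nearer the median may still fall inside it.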